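Groups at the reacting atoms, as drawn in `CCOc1cccc[c:2]1[O:8]/[CH:6]=[N:1]/C>>CCOc1cccc[c:2]1[N:1](C)[CH:6]=[O:8]`: C2 is a carbon of a benzene ring, and the ring carbon next to it carries an ethoxy group. The step drawn here, read from left to right, is a Chapman rearrangement. In the reactant two oxygens sit on neighbouring ring carbons, the ethoxy oxygen and O8. O8 links C2 to C6, so the ring is tied to the rest of the reacting chain through that oxygen alone. C6 carries one hydrogen and is double-bonded to N1. N1 carries a methyl group. The other four ring carbons carry one hydrogen each. Read along the chain, C2, O8, C6 and N1 stand in a row, joined by three bonds, and the two ends of that row, C2 and N1, share no bond on the left of the arrow. One molecule goes in and one comes out, with the same atoms on both sides. Four bonds change, all among these four atoms. C2-N1 forms and C2-O8 breaks, so the ring carbon C2 trades its oxygen for a nitrogen. In the same step O8-C6 rises to a double bond and C6-N1 drops to a single bond. The ethoxy group, the methyl group and the hydrogen on C6 stay where they are, and no bond to any of them changes. New in `CCOc1cccc[c:2]1[N:1](C)[CH:6]=[O:8]` is the formyl group on N1: N1 now bears three carbons, C2, C6 and the methyl carbon, and O8 bears C6 alone.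

Both barriers are electronic energies in the gas phase, counted from the reactant at its lowest located minimum, on geometries from B3LYP-D3(BJ)/def2-SVP. The barrier of this step: 46.1 kcal/mol at B3LYP-D3(BJ)/def2-SVP; 47.6 kcal/mol at ωB97M-V/def2-TZVP; the move, +1.5 kcal/mol. That move has a median of +0.3 kcal/mol in its class (117 steps computed alike) and runs from -0.8 kcal/mol to +1.3 kcal/mol in eight of ten: this step lies over the upper end of that span. A small median move, +0.3 kcal/mol: what counts on a next step of this class computed alike is the allowance, 1.1 kcal/mol around the barrier at B3LYP-D3(BJ)/def2-SVP with the median added: it held in eight of ten or more of these steps. For this step the sum did not come within the allowance: 46.4 kcal/mol, 1.2 kcal/mol from its barrier at ωB97M-V/def2-TZVP; taken as it is, the barrier at B3LYP-D3(BJ)/def2-SVP misses that at ωB97M-V/def2-TZVP by 1.5 kcal/mol; this step is one of the 117 steps counted.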